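`COC(=O)[c:6]1nc[cH:2][n:5][n:9]1.C1CC1[C:1]#[CH:8]`

C6-C1, C2-C8, C6-N9 and N5-C2 are the bonds at issue in `COC(=O)[c:6]1nc[cH:2][n:5][n:9]1.C1CC1[C:1]#[CH:8]>>COC(=O)[c:6]1nc[cH:2][cH:8][c:1]1C1CC1.[N:5]#[N:9]`. The step drawn here, read from left to right, is a Diels-Alder reaction of a triazine or pyridazine with an alkyne in which dinitrogen leaves in the same kinetic step. From the saddle point the path followed at this level leads down to the aromatic ring and dinitrogen and passes the bicyclic adduct's geometry without stopping at a minimum.

The first molecule on the left is a triazine bearing a methyl ester: a six-membered ring of three carbons and three nitrogens, two of the nitrogens adjacent. The ester group stands on C6, whose ring neighbours are N9 and an unlabelled nitrogen. C2 bears one hydrogen, and its ring neighbours are N5 and an unlabelled carbon. N5 and N9 are the adjacent nitrogens and bear no substituent. The second molecule on the left is a terminal alkyne: C1 bears a cyclopropyl group, C8 bears one hydrogen, and a triple bond joins them. On the right stand a pyridine and dinitrogen. The pyridine is a six-membered ring with one nitrogen, and it carries the methyl ester and the cyclopropyl group on neighbouring carbons. C6-C1 is a new bond, and it joins the carbon bearing the ester group to the carbon bearing the cyclopropyl group. C2-C8 is a new bond between two carbons that each bear one hydrogen. C6-N9 breaks at the carbon with the ester group, and N5-C2 breaks at the carbon with the hydrogen. C1-C8, drawn triple in the alkyne, is a ring bond of the pyridine. N5 and N9 make up the dinitrogen, drawn with a triple bond between them.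

Only the level of the energy changes: the geometries are those of B3LYP-D3(BJ)/def2-SVP; by reaction energy is meant the difference between the separate, relaxed molecules of the two sides; the comparison is of electronic energies in the gas phase. The reaction energy of this step is -101.4 kcal/mol at B3LYP-D3(BJ)/def2-SVP, -103.0 kcal/mol at ωB97M-V/def2-TZVP: the reaction energy shifts by -1.6 kcal/mol. For this class (156 counted steps), shifts run from -3.2 kcal/mol to -1.1 kcal/mol in eight cases of ten, with a median of -2.1 kcal/mol; among those counted, this step lies inside that span. As to a further step of the class, take 2.1 kcal/mol off its reaction energy at B3LYP-D3(BJ)/def2-SVP to estimate the one at ωB97M-V/def2-TZVP, with a margin of 1.1 kcal/mol (how far the span above reaches from its median); such a margin covers the move from one level to the other and says nothing of the error left at the second. On this step: -101.4 kcal/mol less 2.1 kcal/mol gives -103.5 kcal/mol; the calculation at ωB97M-V/def2-TZVP has -103.0 kcal/mol; the difference, 0.5 kcal/mol, is inside the margin.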